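`C[S@:1]([CH2:7][C:3](C=O)=[CH2:9])=[O:4]>>C[S:1][O:4][CH2:9][C:3](C=O)=[CH2:7]` and `C[S@:1]([CH2:7][C:3](c1ccc(C#N)cc1)=[CH2:9])=[O:4]>>C[S:1][O:4][CH2:9][C:3](c1ccc(C#N)cc1)=[CH2:7]`.

Taken from left to right as drawn, each of the two reactions is a [2,3]-sigmatropic rearrangement of an allylic sulfoxide or selenoxide (the Mislow-Evans type).

Same frame in both reactions: a methyl group stays on S1, and three carbons run C7, C3, C9 with the varied group on the middle one. On the left-hand side of each, S1 carries O4 and C7, C7 is a methylene joined to C3, and C3 is double-bonded to the terminal methylene C9. On the right-hand side of each, S1 and O4 are joined by a single bond, O4 carries C9, C9 is a methylene joined to C3, and C7 is now the terminal methylene, double-bonded to C3. The new bond is C9-O4, and C7-S1 is lost. The drawing also has C3-C7 rising to a double bond, C9-C3 dropping to a single bond and S1-O4 dropping to a single bond. The one group changed is the one on C3: a formyl group in the formyl member, a 4-cyanophenyl group in the 4-cyanophenyl member. On both sides of both reactions it sits on C3, an atom whose two carbon-carbon bonds change, and next to C7 and C9. In the 4-cyanophenyl member the cyano group stands further off, at the ring position opposite the carbon joined to C3.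

Reaction energies are ranked with their signs, the more negative being the lower, and not ranked at 1.0 kcal/mol or less apart; the same structures, those optimised at B3LYP-D3(BJ)/def2-SVP, are used at both levels; one definition serves both members: right-hand side less left-hand side, taken between the reactant and the product, each at its lowest located minimum; the four reaction energies are electronic energies, computed for the gas phase.

At M06-2X/def2-TZVP, 1.6 kcal/mol is computed as the reaction energy of the formyl member, -1.0 kcal/mol as that of the 4-cyanophenyl member; the difference comes to 2.6 kcal/mol, and the lower value belongs to the 4-cyanophenyl member.

At ωB97M-V/def2-TZVP the reaction energy of the formyl member is 3.5 kcal/mol and that of the 4-cyanophenyl member 1.0 kcal/mol; the two differ by 2.5 kcal/mol, with the 4-cyanophenyl member the lower.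

On paper, the 4-cyanophenyl member's reaction forwards and the formyl member's backwards add up to an exchange, whose energy is the 4-cyanophenyl member's reaction energy less the formyl member's.

The shifts from M06-2X/def2-TZVP to ωB97M-V/def2-TZVP are +1.9 kcal/mol (the formyl member) and +2.0 kcal/mol (the 4-cyanophenyl member): the difference goes from -2.6 kcal/mol to -2.5 kcal/mol, a change of 0.1 kcal/mol.

From 130 reactions of this class 155 pairs were formed and counted: the median sizes are 1.7 kcal/mol for the shift of a reaction energy and 0.3 kcal/mol for the change of a difference; in eight pairs out of ten the change stays at 0.5 kcal/mol or less; of 96 pairs with a lower member at M06-2X/def2-TZVP, that member is still the lower at ωB97M-V/def2-TZVP in 83, the other one in none, and the call is too close in 13; this pair was itself counted for the class.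

Given a further pair from this class, carry the difference at M06-2X/def2-TZVP over unchanged; eight times out of ten the difference at ωB97M-V/def2-TZVP lies within 0.5 kcal/mol of that; the ranking is kept in 83 of 96 ranked pairs; single reaction energies are shifted at least twice as much, 1.7 kcal/mol against 0.3 kcal/mol in the median; the accuracy of either level is not what these counts test.

This pair: a change of 0.1 kcal/mol in the difference, within the 0.5 kcal/mol that covers eight pairs in ten; at M06-2X/def2-TZVP as at ωB97M-V/def2-TZVP, the lower reaction energy belongs to the 4-cyanophenyl member.

How often such an estimate holds was counted on some computed cases of the class; for further cases it may hold less often.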